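What could the forecaster see, and what not? It had the two reactants, `C#[C:7][CH3:9]` and `[H]/[N:6]=[CH:3]\N`, the two products, `[NH2+]=[C-:3][NH:6][CH3:9]` and `C#[CH:7]`, and the list of bonds that change. It saw no energy, no distance and no bond order. The drawn structures say this much to anyone. C3-H3 breaks and C7-H3 forms, so the hydrogen that sits on C3 in the reactant sits on C7 in the product. C9-C7 breaks and C9-N6 forms, so the methyl group is exchanged from carbon to nitrogen. The reacting atoms C3, H3, C7, C9 and N6 make up a ring of five atoms at the saddle point. In the product C3 is drawn with a negative formal charge beside a positively charged nitrogen.

What did the forecaster make of this? The forecaster reasoned that the bond between the methyl carbon and the alkyne carbon is strong and that the carbon-nitrogen single bond received in exchange is weaker. It reasoned that swapping one bond to hydrogen for the other should be a roughly fair trade, which is probably mistaken, as the alkyne C-H bond gained is much stronger than the amidine C-H bond lost. The forecaster judged the charge-separated product to be high in energy, and it mistakenly thought the neighbouring nitrogen atoms could give no real help (the product is a diaminocarbene, which their lone pairs strongly stabilise). The forecaster therefore expected a very costly step. The forecaster argued that a product so high in energy should give a late transition state. It expected C3-H3 to be stretched well past its normal length and C9-N6 to be fairly short.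

What has to be known before any of this can be weighed? The distances at the saddle point come before anything else. The calculation gives lengths of 1.91 Å for C7-H3 and 2.12 Å for C9-N6 and 1.11 Å for C3-H3 and 2.29 Å for C9-C7 at the transition state. Distances alone do not say what share of its change each bond has made, and for that a definition is needed: bond orders are Wiberg bond orders in the IAO basis and charges are IAO charges, at B3LYP-D3(BJ)/def2-SVP on the data set's geometries. For the methyl exchange the calculation gives C9-N6 with a bond order of 0.41 at the transition state and C9-C7 with a bond order of 0.50. For the hydrogen exchange it gives C7-H3 with a bond order of 0.10 and C3-H3 with a bond order of 0.81. How do the two exchanges compare? On the new bond to nitrogen and the old bond to hydrogen: at the transition state, C3-H3 is less advanced than C9-N6. On the breaking carbon-carbon bond and the new bond to hydrogen: at the transition state, C9-C7 is further along than C7-H3. Over the whole set, the four forming and breaking bonds have made 29% of their change in bond order on average at the transition state. Where does the charge sit? The calculation finds a charge of -0.35 e on C7 and a charge of -0.39 e on N6, with a charge of -0.24 e on C9 between them.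

How high is the saddle point, and in what terms is that said? Here energies are given in electronic energy at B3LYP-D3/TZVP in the gas phase, unless something else is named, and a barrier is counted from the separate reactants, each as the data set optimised it on its own. Bond orders and charges are ours, at B3LYP-D3(BJ)/def2-SVP on the geometries of the RGD1 data set; the energies are that set's own, at B3LYP-D3/TZVP; the set assigned the saddle point to this reaction with a trained classifier, and it reports no path followed from it at a DFT level. The calculation gives a barrier in electronic energy at B3LYP-D3/TZVP in the gas phase (above the separate reactants, each as the data set optimised it on its own) that comes to 100.5 kcal/mol. What separates the two sides? The calculation gives a reaction energy in electronic energy at B3LYP-D3/TZVP in the gas phase (between the molecules of the two sides, each as the data set optimised it on its own) that comes to 33.2 kcal/mol. For the back reaction it gives a reverse barrier in electronic energy at B3LYP-D3/TZVP in the gas phase (above the separate products, each as the data set optimised it on its own) that comes to 67.3 kcal/mol.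

Now the items, one at a time. On the barrier: the blind forecast of 95.0 kcal/mol for the barrier in electronic energy at B3LYP-D3/TZVP in the gas phase (above the separate reactants, each as the data set optimised it on its own) came out 5.5 kcal/mol too low. On the place of the transition state between the two sides: the blind forecast that the transition state would be late does not hold: the transition state is early. On the bond from the methyl carbon to nitrogen: the blind forecast of 2.05 Å for C9-N6 at the transition state came out 0.07 Å too short, which counts as a hit. On the bond from C3 to its hydrogen: the forecast of 1.45 Å for C3-H3 came out 0.34 Å too long.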